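The forecaster could see the structures and the bonds that change, and it could see none of the calculation's numbers. The reaction, with labels on the reacting atoms, runs `CC(C)(C)O[C@@:4](Oc1ccccc1)([N@@H+:5]1C[C@H](C(=O)Nc2cc3cc[nH]c(=O)c3cc2Cl)[C@H](c2cccc(Br)c2)C1)[O-:1].c1c[c:11]([nH:8]cc1)=[O:7]>>O=C([C@@H]1[C@@H](C[N:5]([C@:4](OC(C)(C)C)([OH:1])Oc2ccccc2)C1)c1cc(Br)ccc1)Nc1c(Cl)cc2c([nH]ccc2c1)=O.c1ccc[c:11]([n:8]1)[OH:7]`

The step is a proton relay via 2-pyridone that turns a zwitterionic tetrahedral adduct into the neutral form.

Which bonds must change? On the left, C4 carries four groups: the tert-butoxy oxygen, the phenoxy oxygen, the negatively charged O1 and the positively charged ring nitrogen N5, which bears H5. The pyridone brings N8, which bears H8, and O7 on C11. Two bonds form, O1-H8 and H5-O7, and two break, N5-H5 and N8-H8. On the right, O1 bears the former H8, N5 is neutral, N8 bears no hydrogen, and O7 bears the former H5 as a hydroxy group on the pyridine ring. The amide arm and the bromophenyl group stand unchanged on both sides.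

How high should the barrier be? The forecaster reasoned that neutralising the charge-separated adduct would release a large amount of energy. It expected the alkoxide oxygen to be a strong base and the ammonium proton to be quite acidic. It reasoned that the motion should be strongly downhill and should shift mainly protons. It expected the main cost to be the coordination of two proton motions.

And the lengths around H8, the proton on N8? The forecaster reasoned that O1 would supply the strongest driving force. It expected H8 to be roughly shared between N8 and O1. It expected H8 to sit slightly closer to N8 because the step should be exothermic. It pictured N8-H8 as clearly stretched.

What does the calculation say on the energy? OrbMol v2 (a neural network potential) produced both geometries and energies. The measure is gas-phase electronic energy, from the path's first minimum, unless noted; in that minimum the molecules lie together as one complex. The balance of the step is a -1.1 kcal/mol reaction energy, between the two end minima, with the products together as one complex. At this level, and between these two complexes, the step is less downhill than the forecaster expected. This step carries a 5.5 kcal/mol barrier. The blind forecast of 3.0 kcal/mol for the barrier ended up 2.5 kcal/mol too low. A single starting conformer stands behind the barrier.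

Where does H5 stand at the saddle point? The reactant has N5-H5 measuring 1.04 Å at the reactant end of the path, and the saddle point has N5-H5 of length 1.10 Å in the transition structure. On the side of O7, the saddle point shows H5-O7 at 1.48 Å at the saddle, and the product has H5-O7 at 1.00 Å at the path's end.

GFN2-xTB gave the Wiberg bond orders. For the same proton, the saddle point has a bond order of 0.69 for N5-H5 in the transition state and a bond order of 0.20 for H5-O7. The two carbon-oxygen bonds at the reacting centres show a bond order of 1.12 for C4-O1 and a bond order of 1.37 for O7-C11.

That leaves H8. Its two contacts at the transition state show a bond order of 0.35 for N8-H8 and a bond order of 0.52 for O1-H8. In the geometry, the reactant has N8-H8 at 1.05 Å at the reactant end of the path, and the saddle point has N8-H8 at 1.36 Å at the saddle. The forecast of 1.20 Å for N8-H8 was 0.16 Å too short. Between the two breaking bonds, N8-H8 in the transition state, 1.36 Å, is longer than N5-H5, 1.10 Å. On the side of O1, the product has O1-H8 measuring 0.99 Å at the path's product end, and the saddle point has O1-H8 of length 1.15 Å in the transition state. The guess of 1.30 Å for O1-H8 came out 0.15 Å too long. The potential was built to copy ωB97M-V with def2-TZVPD. The energy of the saddle point was lowered by three tenths of a kcal/mol, to agree with DFT on similar steps.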